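Which bonds must be made and which lost, between which labelled atoms, in `O=[C:5]=[CH:1]C(F)(F)F.C[C:6](F)=[C:4]=O>>C[C@@:6]1(F)[C:5](=O)[C@H:1](C(F)(F)F)[C:4]1=O`, and where does this step stand in its class? As drawn, from left to right, this step is a [2+2] cycloaddition of two ketenes to a cyclobutane-1,3-dione. On the left stand two separate ketenes. In one, C1 carries a hydrogen and a trifluoromethyl group and is double-bonded to C5, and C5 is double-bonded to oxygen. In the other, C6 carries a methyl group and a fluorine and is double-bonded to C4, and C4 is double-bonded to oxygen. On the right stands one molecule with a four-membered carbon ring. C1-C4 forms, joining the carbon with the trifluoromethyl group to the oxygen-bearing carbon of the other ketene. C5-C6 forms, joining the oxygen-bearing carbon of the trifluoromethyl ketene to the carbon with the fluorine. What is lost is one of the two bonds in each of two carbon-carbon double bonds: C1-C5 drops to a single bond, and C6-C4 drops to a single bond. C5 and C4 are the two carbonyl carbons of the product. C1 and C6 are its two stereocentres, each with its configuration specified in the drawing. Electronic energies in the gas phase are used throughout; the geometries come from B3LYP-D3(BJ)/def2-SVP and stay the same at both levels; each reaction energy is taken between the separate, relaxed molecules of the two sides. For this step the calculation gives a reaction energy of -28.3 kcal/mol at B3LYP/def2-SVP and of -34.1 kcal/mol at B3LYP-D3(BJ)/def2-SVP; the shift is -5.8 kcal/mol. For this class (52 counted steps), the same change of level shifts the reaction energy by -7.3 kcal/mol in the median, by -7.9 kcal/mol to -5.2 kcal/mol in eight of ten; this step, one of those counted, lies inside that span. For a further step in this class, the class's rule gives its reaction energy at B3LYP-D3(BJ)/def2-SVP as the one at B3LYP/def2-SVP less 7.3 kcal/mol, give or take 2.1 kcal/mol, that span's farthest reach from its median; such a margin covers the move from one level to the other and says nothing of the error left at the second. Worked on this step, -28.3 kcal/mol less 7.3 kcal/mol makes -35.6 kcal/mol, where B3LYP-D3(BJ)/def2-SVP gives -34.1 kcal/mol, 1.5 kcal/mol away, inside the margin.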